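Which bonds change in the step `CCC[C@@H:6]([CH:3]=[CH2:2])[N+:8](C)(C)[O-:1]>>CCC/[CH:6]=[CH:3]/[CH2:2][O:1][N:8](C)C`, what stands at its reacting atoms, and where does the step stand in its class? The step drawn here, read from left to right, is a [2,3]-Meisenheimer rearrangement of an allylic amine oxide.

In the amine oxide on the left, C6 bears one hydrogen, a propyl chain, C3 and N8, and it is a stereocentre as drawn. N8 bears two methyl groups besides C6 and O1, with a positive formal charge on N8 and a negative formal charge on O1. C3 bears one hydrogen and is double-bonded to C2, a methylene end. The molecule on the right is neutral, with no formal charge on any atom: a chain of six carbons ends at C2, which is joined through O1 to N8. C2-O1 is the new bond, and C6-N8 breaks. C2-C3 drops to a single bond, and C3-C6 rises to a double bond. That double bond is drawn trans, with the propyl chain on C6 and C2 on C3 on opposite sides. C6 is an alkene carbon on the right, bearing one hydrogen, and it is no longer a stereocentre.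

The two levels differ in how the energy is computed, not in the structures: the geometries are those of B3LYP-D3(BJ)/def2-SVP; by reaction energy is meant the difference between the reactant and the product, each at its lowest located minimum; the energies are electronic, in the gas phase. For this step the calculation gives a reaction energy of -16.5 kcal/mol at B3LYP-D3(BJ)/def2-SVP and of -13.1 kcal/mol at B3LYP-D3(BJ)/def2-TZVP; the shift is +3.4 kcal/mol. Within the class, over 91 counted steps, shifts run from +2.6 kcal/mol to +4.5 kcal/mol in eight cases of ten, with a median of +3.5 kcal/mol; this step is among those counted and lies inside that span. As to a further step of the class, add 3.5 kcal/mol to its reaction energy at B3LYP-D3(BJ)/def2-SVP to estimate the one at B3LYP-D3(BJ)/def2-TZVP, with a margin of 1.0 kcal/mol (how far that span reaches from its median); it is the shift's spread that the margin measures: how near either level comes to the true value is another matter. This step by the rule: -16.5 kcal/mol plus 3.5 kcal/mol comes to -13.0 kcal/mol, against -13.1 kcal/mol at B3LYP-D3(BJ)/def2-TZVP; the difference, 0.1 kcal/mol, is inside the margin; without the median shift the two values lie 3.4 kcal/mol apart.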